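The forecaster thought first of a hydrogen handed from one carbon to a carbonyl oxygen while a small ring closes. It pictured the hydrogen as hydride-like, and it pictured the whole change as a single cramped event among four atoms.

What do the structures themselves show? The reactant is `CC(N)(C[CH:7](C)O)[C:4](O)=[O:9]` and the product is `CC1(N)C[C:7](C)(O)[C:4]1(O)[OH:9]`. C7 bears a methyl group, a hydroxyl group and H7. C4 is the carbon of the acid group, and O9 is its doubly bonded oxygen. Between reactant and product C7-H7 breaks, O9-H7 forms and C7-C4 forms. C4-O9 drops to a single bond. The new carbon-carbon bond closes a ring of four carbons, and the reacting atoms C7, H7, O9 and C4 make a ring of four at the saddle point.

How high would the barrier be? The forecaster reasoned that the hydrogen would have to sit between two atoms that are themselves drawn toward each other, so that the angles should be poor. It reasoned that the product would carry the cost of a four-membered ring and would give up a carbonyl double bond. The forecaster expected a costly step, with the product above the reactant.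

Where would the transition state lie? The forecaster expected it to look like the product, with the hydrogen already close to O9 and its bond to C7 stretched.

What kind of numbers speak to this? On the energies: unless something else is named, an energy here is an electronic energy at B3LYP-D3/TZVP in the gas phase, and a barrier is counted from the reactant as the data set optimised it on its own. The RGD1 data set reports no path followed from this saddle point at a DFT level; it assigned the saddle point to this reaction with a trained classifier; the energies, at B3LYP-D3/TZVP, are the set's own, and the bond orders and charges are ours, at B3LYP-D3(BJ)/def2-SVP on the set's geometries. On the other quantities: the charges are IAO charges and the bond orders are of Wiberg's kind, in the IAO basis, at B3LYP-D3(BJ)/def2-SVP on the data set's geometries.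

What does the saddle point look like? The calculation gives 2.04 Å for C7-C4 and 1.24 Å for O9-H7 and 1.57 Å for C7-H7 at the transition state. On how far each bond has changed: C7-H7 has made 76% of its change in bond order, and O9-H7 has made 40% of its change in bond order. For the ring-closing bond, C7-C4 has made 40% of its change in bond order. Over all of them, the three forming and breaking bonds have made 52% of their change in bond order on average.

Where does the charge sit among the four atoms? The calculation puts a charge of 0.34 e on H7 and a charge of -0.61 e on O9. H7 is positive, so the forecaster's picture of a hydride-like hydrogen does not hold. The two carbons show a charge of 0.03 e on C7 and a charge of 0.47 e on C4.

What are the energies? The calculation gives a barrier of 95.1 kcal/mol in electronic energy at B3LYP-D3/TZVP in the gas phase (above the reactant as the data set optimised it on its own). Between the two sides it gives a 27.6 kcal/mol reaction energy in electronic energy at B3LYP-D3/TZVP in the gas phase (between the molecules of the two sides, each as the data set optimised it on its own). For the way back it gives a reverse barrier of 67.5 kcal/mol in electronic energy at B3LYP-D3/TZVP in the gas phase (above the product as the data set optimised it on its own).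

What became of each item? On the barrier: the blind forecast of 70.0 kcal/mol for the barrier in electronic energy at B3LYP-D3/TZVP in the gas phase (above the reactant as the data set optimised it on its own) came out 25.1 kcal/mol too low. On the position of the transition state: the blind forecast that the transition state would be late does not hold: the transition state is central. On the forming bond to oxygen: the blind forecast of 1.30 Å for O9-H7 at the transition state came out 0.06 Å too long, which counts as a hit. On the breaking bond at C7: the forecast of 1.40 Å for C7-H7 came out 0.17 Å too short.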